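How high is the barrier of this step, and from where should we count it?

Let us begin with the drawing: `O=C1CC[N+:2](=[CH2:1])[N-:8]1.CN(C)C(=O)C[C:5]#[CH:9]>>CN(C)C(=O)C[C:5]1=[CH:9][CH2:1][N:2]2CCC(=O)[N:8]21`. In `[CH2:1]=[N+:2]1CCC(=O)[N-:8]1` the methylene carbon C1 is double-bonded to the ring nitrogen N2, which carries the positive charge. Next to N2 sits N8, which has the negative charge and is joined to the ring carbonyl carbon. In `[CH:9]#[C:5]CC(=O)N(C)C` the terminal alkyne carbon C9 carries a hydrogen, while C5 bears a methylene linked to the dimethylamide group.

As drawn, from left to right, this step is a 1,3-dipolar cycloaddition of an azomethine imine to an alkyne. Two bonds form, C1-C9 and N8-C5, while C1-N2 drops to a single bond and C5-C9 to a double bond.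

What would one predict from the structures alone? One would expect the dimethylamide group to exert only a mild pull, because a methylene separates it from the triple bond. The forecaster reasoned that the alkyne was essentially unactivated and that delocalisation into the carbonyl stabilised the dipole. The forecaster concluded that the barrier would lie above that of a strongly electron-poor dipolarophile. The forecaster argued that the step would trade one alkyne pi bond and the weak pi system of the dipole for two strong new bonds. The forecaster expected a downhill result, trimmed by the lost delocalisation of the dipole.

Now we can attach numbers, and first we need a convention: the level is ωB97M-V/def2-TZVP//B3LYP-D3(BJ)/def2-SVP in the gas phase, the energies are given in electronic energy and a barrier is counted from the separated molecules, unless something else is named. On that footing the calculation finds a barrier that comes to 2.2 kcal/mol in electronic energy above the separated molecules at ωB97M-V/def2-TZVP//B3LYP-D3(BJ)/def2-SVP in the gas phase. The blind forecast of 17.0 kcal/mol for the barrier in electronic energy above the separated molecules at ωB97M-V/def2-TZVP//B3LYP-D3(BJ)/def2-SVP in the gas phase lies 14.8 kcal/mol over the calculated value.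

Keep the saddle point fixed and change the kind of energy, one step at a time. The next kind brings a barrier that comes to 3.8 kcal/mol in electronic energy with zero-point energy above the separated molecules at ωB97M-V/def2-TZVP//B3LYP-D3(BJ)/def2-SVP in the gas phase. The enthalpy of activation is the heat content of the saddle point minus that of the starting molecules, with vibrational and thermal energy counted in. For this step we have a barrier that comes to 3.0 kcal/mol in enthalpy above the separated molecules at ωB97M-V/def2-TZVP//B3LYP-D3(BJ)/def2-SVP in the gas phase. Free energy then gives a barrier that comes to 18.6 kcal/mol in free energy (harmonic, 1 atm) above the separated molecules at ωB97M-V/def2-TZVP//B3LYP-D3(BJ)/def2-SVP in the gas phase. The Grimme treatment of low modes gives a barrier that comes to 18.5 kcal/mol in free energy (low modes after Grimme, 1 atm) above the separated molecules at ωB97M-V/def2-TZVP//B3LYP-D3(BJ)/def2-SVP in the gas phase. Changing the standard state brings a barrier that comes to 16.7 kcal/mol in free energy (harmonic, 1 M) above the separated molecules at ωB97M-V/def2-TZVP//B3LYP-D3(BJ)/def2-SVP in the gas phase. With both changes in place we reach a barrier that comes to 16.6 kcal/mol in free energy (low modes after Grimme, 1 M) above the separated molecules at ωB97M-V/def2-TZVP//B3LYP-D3(BJ)/def2-SVP in the gas phase.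

So far each count began at the separated molecules. The two partners also form a complex, and that minimum is a starting point of its own. From there the saddle point stands at a barrier that comes to 17.0 kcal/mol in electronic energy above the complex of the two partners at ωB97M-V/def2-TZVP//B3LYP-D3(BJ)/def2-SVP in the gas phase. The same start gives a barrier that comes to 19.3 kcal/mol in free energy (harmonic, 1 M) above the complex of the two partners at ωB97M-V/def2-TZVP//B3LYP-D3(BJ)/def2-SVP in the gas phase.

Finally, where does the step lead? The separated sides differ by a reaction energy of -62.3 kcal/mol in electronic energy between the separate, relaxed molecules of the two sides at ωB97M-V/def2-TZVP//B3LYP-D3(BJ)/def2-SVP in the gas phase. The blind forecast of -52.0 kcal/mol for the reaction energy in electronic energy between the separate, relaxed molecules of the two sides at ωB97M-V/def2-TZVP//B3LYP-D3(BJ)/def2-SVP in the gas phase lies 10.3 kcal/mol over the calculated value. The path closes with a reaction energy of -47.6 kcal/mol in electronic energy between the minima at the two ends of the path at ωB97M-V/def2-TZVP//B3LYP-D3(BJ)/def2-SVP in the gas phase. Its companion figure is a reaction energy of -46.7 kcal/mol in electronic energy between the minima at the two ends of the path at B3LYP-D3(BJ)/def2-SVP in the gas phase.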